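Two molecules are drawn. In `c1ccc([N-:3][N+:4]#[CH:5])cc1` a phenyl ring sits on N3, which bears a formal negative charge; N4 stands next to it with a formal positive charge, and C5, at the far end of the chain, carries one hydrogen. In `COB(OC)[C:2]#[CH:7]` boron with its two methoxy groups sits on C2, while C7, at the other end of the triple bond, carries one hydrogen.

Which bonds can form? The chain offers its two ends, N3 and C5, and the alkyne offers C2 and C7. These ends can meet in two ways, and two bonds form on each. On the substituted carbon at nitrogen path, N3-C2 and C5-C7 form, and the product is `COB(OC)[c:2]1[cH:7][cH:5][n:4][n:3]1-c1ccccc1`. On the substituted carbon at carbon path, N3-C7 and C5-C2 form, and the product is `COB(OC)[c:2]1[cH:5][n:4][n:3](-c2ccccc2)[cH:7]1`. Each product is a five-membered ring of the same five atoms, with the phenyl ring on N3 and boron on C2. The two differ in the neighbours of C2: N3 in the one, C5 in the other. Neither C5-N4 nor C7-C2 is drawn triple in the products.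

What would one expect from the structures alone? The forecaster reasoned that the empty p orbital on boron would polarize the triple bond, but mistook C2 for the better site for taking up electron density, which with such an acceptor is the far carbon, C7. It thought that C5 would be the most nucleophilic atom of the chain. The forecaster argued that pairing C5 with C2 would, on those premises, give the best orbital match, and that it would send N3 with its phenyl group toward the small terminal C7. The opposite pairing should put the phenyl ring against the oxygens on boron and should join what the forecaster took for the two less polarized atoms, C5 and C7. Both effects should raise its barrier. The forecaster expected that the substituted carbon at carbon path would have the lower barrier. The forecaster reasoned that the boron group would be a moderate polarizer, and it judged that this would limit the gap.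

Unless something else is named, barriers are counted from the separated molecules and given in electronic energy, in the gas phase, at ωB97M-V/def2-TZVP//B3LYP-D3(BJ)/def2-SVP. Concerning the ordering of the two barriers, the blind forecast that the substituted carbon at carbon path would have the lower barrier does not hold: the barrier in electronic energy above the separated molecules at ωB97M-V/def2-TZVP//B3LYP-D3(BJ)/def2-SVP in the gas phase on the substituted carbon at carbon path, 6.4 kcal/mol, is higher than that on the substituted carbon at nitrogen path, 2.7 kcal/mol. The blind forecast of 2.5 kcal/mol for the gap by which the substituted carbon at carbon path would lie below the other, both barriers taken in electronic energy above the separated molecules at ωB97M-V/def2-TZVP//B3LYP-D3(BJ)/def2-SVP in the gas phase, came out 6.2 kcal/mol too large.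

How do the two paths stand against each other in the calculation? The substituted carbon at nitrogen path is favoured over the substituted carbon at carbon path, of the paths computed. Set side by side, the barrier in electronic energy above the separated molecules at ωB97M-V/def2-TZVP//B3LYP-D3(BJ)/def2-SVP in the gas phase of the substituted carbon at carbon path lies 3.7 kcal/mol above that of the substituted carbon at nitrogen path.

What do the two saddle points look like? At each of them the reacting atoms form a ring of five atoms. The charges are IAO charges and the bond orders are of Wiberg's kind, in the IAO basis, at B3LYP-D3(BJ)/def2-SVP. The optimised geometries supply the distances of the forming bonds: one has 2.25 Å for C5-C7 and 2.70 Å for N3-C2 at the transition state of the substituted carbon at nitrogen path. The other has 2.37 Å for C5-C2 and 2.28 Å for N3-C7 at the transition state of the substituted carbon at carbon path.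

How far has each bond come? On the one path where the calculation settles this, at the transition state of the substituted carbon at carbon path, N3-C7 and C5-C2 are about equally far along. And where do the saddle points stand on the way from the starting molecules to the ring? The transition state is early in both paths.

Now the charges at the two saddle points. The two paths are about the same in the charge on C5 and the charge on N3, all at the transition state. Next come the alkyne carbons: one path has C2 with a charge of -0.14 e at the transition state of the substituted carbon at nitrogen path and C7 with a charge of -0.20 e. The other path has C2 with a charge of -0.18 e at the transition state of the substituted carbon at carbon path and C7 with a charge of -0.17 e.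

Do the two rings separate the paths at the far end? The reaction energy in electronic energy between the separate, relaxed molecules of the two sides at ωB97M-V/def2-TZVP//B3LYP-D3(BJ)/def2-SVP in the gas phase on the substituted carbon at nitrogen path, -106.9 kcal/mol, and that on the substituted carbon at carbon path, -107.7 kcal/mol, are about the same.

And at the level that gave the geometries? The barrier in electronic energy above the separated molecules at B3LYP-D3(BJ)/def2-SVP in the gas phase on the substituted carbon at carbon path, 3.2 kcal/mol, is higher than that on the substituted carbon at nitrogen path, -2.1 kcal/mol.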